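`C[C:5](C)=[N+:2]=[N-:8].c1cc(C[C:6]#[CH:3])co1`

Two methyl groups sit on C5, the carbon end of the diazo unit in `C[C:5](C)=[N+:2]=[N-:8]`, and N2 joins C5 to the terminal N8. In `c1cc(C[C:6]#[CH:3])co1` the triple bond ends in C3, which carries a hydrogen atom. C6 bears a methylene group that links the triple bond to a furan ring. The step as drawn reads `C[C:5](C)=[N+:2]=[N-:8].c1cc(C[C:6]#[CH:3])co1>>C[C:5]1(C)[N:2]=[N:8][C:6](Cc2ccoc2)=[CH:3]1`.

As drawn, from left to right, this step is a 1,3-dipolar cycloaddition of a diazo compound to an alkyne.

Two bonds form: C5-C3 and N8-C6. C5-N2 drops to a single bond, and the C3-C6 triple bond drops to a double bond. The ring of the drawn product contains C5, N2, N8, C6 and C3, five atoms in all, and C5 keeps both methyl groups.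

From these structures, one would expect the methyl groups on C5 to make the diazo compound electron-rich and a better nucleophile at carbon. The forecaster assumed that the substituent on C6 would act as a simple alkyl-type group. It reasoned that the methylene group would insulate the furan ring from the triple bond. The forecaster concluded that the alkyne would be an unactivated partner and that the step should be slow. It expected the electron-rich diazo compound to ease the barrier a little. On the energy of the whole step, the forecaster reasoned that two new sigma bonds gained at the expense of pi bonding should make the reaction strongly exothermic. It expected the new ring to keep that release in check.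

The setting, unless another is named: electronic energy, ωB97M-V/def2-TZVP//B3LYP-D3(BJ)/def2-SVP, the gas phase, with a barrier measured from the separated molecules. In the transition state the reacting atoms form a ring of five atoms. The calculation finds an 11.8 kcal/mol barrier at ωB97M-V/def2-TZVP//B3LYP-D3(BJ)/def2-SVP in the gas phase, in electronic energy, above the separated molecules. The blind forecast of 22.0 kcal/mol for the barrier in electronic energy above the separated molecules at ωB97M-V/def2-TZVP//B3LYP-D3(BJ)/def2-SVP in the gas phase was 10.2 kcal/mol too high.

Turning to the level of theory, one set of structures, the saddle point and the minima on both sides as optimised at B3LYP-D3(BJ)/def2-SVP, gives a barrier in electronic energy above the separated molecules in the gas phase of 9.0 kcal/mol at B3LYP-D3(BJ)/def2-SVP, 8.5 kcal/mol at PBE0-D3(BJ)/def2-SVP, 9.9 kcal/mol at PBE0-D3(BJ)/def2-TZVP, 14.1 kcal/mol at ωB97X-D/def2-TZVP and 11.8 kcal/mol at ωB97M-V/def2-TZVP. Taking each against the geometry's own level, from B3LYP-D3(BJ)/def2-SVP to PBE0-D3(BJ)/def2-SVP//B3LYP-D3(BJ)/def2-SVP the barrier, counted from the separated molecules, moves by 0.5 kcal/mol: the two values count as about the same; both barriers are in electronic energy in the gas phase. Next, from B3LYP-D3(BJ)/def2-SVP to PBE0-D3(BJ)/def2-TZVP//B3LYP-D3(BJ)/def2-SVP the barrier, counted from the separated molecules, moves by 0.9 kcal/mol: the two values count as about the same; both barriers are in electronic energy in the gas phase. Finally, from B3LYP-D3(BJ)/def2-SVP to ωB97X-D/def2-TZVP//B3LYP-D3(BJ)/def2-SVP the barrier, counted from the separated molecules, rises by 5.1 kcal/mol; both barriers are in electronic energy in the gas phase.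

The step leads on to the ring product. The path ends with a reaction energy of -55.4 kcal/mol at ωB97M-V/def2-TZVP//B3LYP-D3(BJ)/def2-SVP in the gas phase, in electronic energy, between the minima at the two ends of the path. The same path also has a reaction energy of -49.5 kcal/mol at B3LYP-D3(BJ)/def2-SVP in the gas phase, in electronic energy, between the minima at the two ends of the path. The step further shows a reaction energy of -62.1 kcal/mol at ωB97M-V/def2-TZVP//B3LYP-D3(BJ)/def2-SVP in the gas phase, in electronic energy, between the separate, relaxed molecules of the two sides. The blind forecast of -36.0 kcal/mol for the reaction energy in electronic energy between the separate, relaxed molecules of the two sides at ωB97M-V/def2-TZVP//B3LYP-D3(BJ)/def2-SVP in the gas phase was 26.1 kcal/mol too high.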